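The hydrogen member: `C[N+:4](=[CH2:8])[CH2-:7].C[CH:9]=[CH2:2]>>C[N:4]1[CH2:8][CH2:2][C@@H:9](C)[CH2:7]1`. The ethyl member: `CC/[CH:8]=[N+:4](/C)[CH2-:7].C[CH:9]=[CH2:2]>>CC[C@H:8]1[N:4](C)[CH2:7][C@@H:9](C)[CH2:2]1`. Taken from left to right as drawn, each of the two reactions is a 1,3-dipolar cycloaddition of an azomethine ylide to an alkene.

Same in both: the alkene on the left, with its methyl group on C9, and the methyl group on N4 of the ylide. Left-hand side of each reaction: two separate molecules, that alkene and the ylide, where C7 carries the formal negative charge, N4 the formal positive charge, and N4 is double-bonded to C8. Right-hand side: one neutral molecule, a saturated ring of five atoms running N4, C8, C2, C9, C7. New on the right are the bonds C8-C2 and C7-C9. Gone from the right are the two double bonds: C8-N4 drops to a single bond, and so does C2-C9. The one changed group sits directly on C8, an atom whose bonds change, on both sides of the reaction: a hydrogen in the hydrogen member, an ethyl group in the ethyl member.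

Gas phase and electronic energy are common to the four reaction energies; two reaction energies within 1.0 kcal/mol of each other are too close to call; otherwise the more negative one is named as the lower; reactants and products keep the structures optimised at B3LYP-D3(BJ)/def2-SVP, at whichever level their energy is computed; for both members the reaction energy is taken between the separate, relaxed molecules of the two sides, right-hand side less left-hand side. The reaction energies at B3LYP/def2-SVP are -63.3 kcal/mol (the hydrogen member) and -59.3 kcal/mol (the ethyl member): the hydrogen member is lower in reaction energy by 4.0 kcal/mol. At B3LYP-D3(BJ)/def2-SVP, -69.1 kcal/mol is computed as the reaction energy of the hydrogen member, -67.4 kcal/mol as that of the ethyl member; the two differ by 1.7 kcal/mol, with the hydrogen member the lower. Subtracting the hydrogen member's reaction energy from the ethyl member's gives the energy of a formal exchange: the ethyl member's reaction forwards, the hydrogen member's backwards. As the level changes, the hydrogen member's reaction energy shifts by -5.8 kcal/mol, the ethyl member's by -8.1 kcal/mol; the difference was +4.0 kcal/mol and becomes +1.7 kcal/mol: a change of 2.3 kcal/mol. In this class, where 603 pairs of 487 reactions are counted, by size, reaction energies shift by 7.7 kcal/mol in the median and differences change by 0.8 kcal/mol; eight in ten differences change by no more than 1.4 kcal/mol; a lower member is named at B3LYP/def2-SVP in 487 pairs; at B3LYP-D3(BJ)/def2-SVP that member stays lower in 442, gives way in 2, and the call is too close in 43; this pair was itself counted for the class. Looking ahead to the next pair of this class, take the difference as it stands at B3LYP/def2-SVP and use that value at B3LYP-D3(BJ)/def2-SVP: eight pairs out of ten stay within 1.4 kcal/mol; of the 487 ranked pairs the ranking survives in 442; a difference changes by 0.8 kcal/mol in the median, a reaction energy on its own shifts by 7.7 kcal/mol: at least twice as much; agreement between the two settings is counted; the accuracy of either level is a separate matter. The rule, applied to this pair, misses by 2.3 kcal/mol, outside the 1.4 kcal/mol allowed; the hydrogen member stays the lower member, at B3LYP/def2-SVP and at B3LYP-D3(BJ)/def2-SVP.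

How often such an estimate holds was counted on some computed cases of the class; for further cases it may hold less often.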